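The forecaster thought of cost at the sight of the drawn step, `Cc1ccc([C:4]2=[C:9](C)[CH2:3]C[CH2:8]2)cc1>>Cc1ccc([C:4]2=[CH:8]C[CH:3]=[C:9]2C)cc1.[H][H]`. What does the drawing itself settle? H3 sits on C3 and H8 on C8, the two carbons that flank the double bond C4-C9 in a five-membered ring. C4 carries the aryl group and C9 the methyl group. H8-H3 forms, while H8-C8 and C3-H3 break. C4-C9 drops to a single bond, and C8-C4 and C9-C3 each rise to a double bond.

As drawn, from left to right, this step is a loss of dihydrogen from a five-membered ring (a 1,4-elimination across the ring).

What would such a change cost? The forecaster reasoned that two strong bonds to carbon must break while H8-H3 could form only at an awkward geometry. It argued that the two hydrogens would have to swing toward each other within a rigid ring. It reasoned that the conjugation gained in the product should lower the cost by a limited amount. The forecaster concluded that the step should stay expensive. At the transition state the forecaster expected C3-H3 and H8-C8 to be stretched alike. It expected the gap between H8 and H3 to have contracted already. It concluded that the transition state should be central.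

Each of these claims needs its own test, and the energy needs a stated convention before anything else: unless something else is named, barriers are counted from the minimum at the reactant end of the path and given in enthalpy, in the gas phase, at B3LYP-D3(BJ)/def2-TZVP//B3LYP-D3(BJ)/def2-SVP. How high, then, is the climb? The calculation gives a 55.6 kcal/mol barrier above the minimum at the reactant end of the path, in enthalpy at B3LYP-D3(BJ)/def2-TZVP//B3LYP-D3(BJ)/def2-SVP in the gas phase. The blind forecast of 56.0 kcal/mol for the barrier in enthalpy above the minimum at the reactant end of the path at B3LYP-D3(BJ)/def2-TZVP//B3LYP-D3(BJ)/def2-SVP in the gas phase lies 0.4 kcal/mol over the calculated value and counts as a hit. What lies at the other end of the climb? The computed profile places there a 23.2 kcal/mol reaction energy between the minima at the two ends of the path, in enthalpy at B3LYP-D3(BJ)/def2-TZVP//B3LYP-D3(BJ)/def2-SVP in the gas phase.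

Next comes the geometry, beginning with the two departing hydrogens. How close do they stand at the saddle point? The path ends with H8-H3 measuring 0.76 Å at the product end of the path, and its saddle point has H8-H3 measuring 0.99 Å at the transition state. The forecast of 0.98 Å for H8-H3 is 0.01 Å shorter than the calculated value and counts as a hit.

And how far do the bonds to carbon stretch? The path starts with C3-H3 measuring 1.11 Å at the reactant end of the path, and the optimised saddle point has C3-H3 measuring 1.59 Å at the transition state. The forecast of 1.45 Å for C3-H3 is 0.14 Å shorter than the calculated value. The second bond to carbon needs the same check, since one stretched bond says nothing about its partner. Here the start has H8-C8 measuring 1.11 Å at the reactant end of the path, and the saddle point has H8-C8 measuring 1.57 Å at the transition state. H8-C8 at the transition state, 1.57 Å, and C3-H3, 1.59 Å, are about the same.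

Distances leave open what the electrons are doing, and that takes two further measures. By bond order is meant the Wiberg bond order in the IAO basis, by charge the IAO charge, at B3LYP-D3(BJ)/def2-SVP. What happens to the two leaving hydrogens in terms of charge? The calculation starts from H8 with a charge of 0.12 e at the reactant end of the path and arrives at H8 with a charge of 0.00 e at the transition state. Its twin starts from H3 with a charge of 0.12 e at the reactant end of the path and arrives at H3 with a charge of 0.01 e at the transition state.

How many stages does the path have, and do the two breaking bonds part company along it? The path has a single stage, and along the path C3-H3 and H8-C8 change together. What remains of each bond at the saddle point? That structure carries a bond order of 0.49 for H8-H3 at the transition state, a bond order of 0.40 for H8-C8 and a bond order of 0.39 for C3-H3. The ring carbons carry a bond order of 1.34 for C8-C4, a bond order of 1.38 for C9-C3 and a bond order of 1.40 for C4-C9.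

One last question remains: where on the path does the saddle point stand? H8-H3 has made 49% of its change in bond order, and H8-C8 has made 57% of its change in bond order. C3-H3 has made 59% of its change in bond order. At the transition state, C3-H3 and H8-C8 are about equally far along. The three forming and breaking bonds have made 55% of their change in bond order on average at the transition state, and the calculation assigns a synchronicity of 0.94 at the transition state. The blind forecast that the transition state would be central holds: the transition state is central.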